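In `CC(C)O[C:7]1=[C:2](Cl)[CH2:9][S:1](=O)(=O)[CH2:8]1>>CC(C)O[C:7]([C:2](Cl)=[CH2:9])=[CH2:8].O=[S:1]=O`, an isopropoxy group is attached through oxygen to C7 and a chlorine atom to C2, and each of these two ring carbons is bonded to one of the two methylene carbons, C8 and C9, that flank the sulfur atom S1. As drawn, from left to right, this step is a cheletropic loss of sulfur dioxide from a 3-sulfolene to a diene. The reactant is a five-membered ring of one sulfur atom and four carbon atoms. S1 carries two oxygen atoms, each by a double bond, and has C8 and C9 as its carbon neighbours. C7 and C2 share the one carbon-carbon double bond of the ring, and C8 and C9 each bear two hydrogens. The product side holds two molecules. One is the open-chain diene `[CH2:9]=[C:2](Cl)[C:7](=[CH2:8])OC(C)C`, a chain of four carbons in the sequence C8, C7, C2, C9, with a double bond at each end of the chain. The other is sulfur dioxide, `O=[S:1]=O`, in which S1 is bonded to two oxygen atoms and to no carbon. C9-S1 breaks and C8-S1 breaks. C9-C2 rises to a double bond, C7-C8 rises to a double bond, and C2-C7 drops to a single bond. All energies are electronic energies in the gas phase; each reaction energy is taken between the separate, relaxed molecules of the two sides; one set of geometries, optimised at B3LYP-D3(BJ)/def2-SVP, serves both levels. This step's reaction energy is -2.7 kcal/mol at B3LYP/def2-SVP and 5.1 kcal/mol at B3LYP-D3(BJ)/def2-SVP, a shift of +7.8 kcal/mol; the two levels give the reaction energy opposite signs. For this class (493 counted steps), the same change of level shifts the reaction energy by +7.6 kcal/mol in the median, by +6.3 kcal/mol to +10.1 kcal/mol in eight of ten; this step is among those counted and lies inside that span. For a further step in this class, its reaction energy at B3LYP/def2-SVP plus 7.6 kcal/mol stands for the one at B3LYP-D3(BJ)/def2-SVP, allowing 2.5 kcal/mol (how far the span above reaches from its median); what the margin covers is the shift's spread among the counted steps, not the error of either level. Worked on this step, -2.7 kcal/mol plus 7.6 kcal/mol makes 4.9 kcal/mol, where B3LYP-D3(BJ)/def2-SVP gives 5.1 kcal/mol, 0.2 kcal/mol away, inside the margin. On the same geometries the more reliable ωB97M-V/def2-TZVP gives this step a reaction energy of +14.6 kcal/mol.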